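`[CH3:8][OH:6].FC(F)[C:9](C(F)(F)F)=[O:3]`

H8-C8 and O6-H6 have to break, and H8-C9 and H6-O3 have to form. All four can be traced by the labels on their heavy atoms in this scheme: `[CH3:8][OH:6].FC(F)[C:9](C(F)(F)F)=[O:3]>>[CH2:8]=[O:6].FC(F)[C@@H:9](C(F)(F)F)[OH:3]`.

As drawn, from left to right, this step is an uncatalysed transfer of two hydrogens from an alcohol to a carbonyl group.

The alcohol is methanol, `[CH3:8][OH:6]`. Its single carbon, C8, is bonded to O6 and carries three hydrogens, of which H8 is the one that moves. The oxygen O6 carries H6. The other two hydrogens on C8 have no part in any bond that changes, and they are the two hydrogens of the formaldehyde on the right.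

The carbonyl partner is a ketone, `FC(F)[C:9](C(F)(F)F)=[O:3]`. Its carbonyl carbon C9 is double-bonded to O3 and carries two carbon groups, a difluoromethyl group and a trifluoromethyl group, with five fluorine atoms between them. Neither group has a bond on the list of changes. Every species in the scheme is neutral as drawn.

Two bonds break on the methanol side and two bonds form on the ketone side. H8-C8 breaks and H8-C9 forms, so the hydrogen taken from carbon ends on carbon. O6-H6 breaks and H6-O3 forms, so the hydrogen taken from oxygen ends on oxygen. C8-O6 rises to a double bond, and C9-O3 drops to a single bond. Counting neighbours, C8 goes from four to three and O6 from two to one, while C9 goes from three to four and O3 from one to two.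

The right-hand side holds formaldehyde, `C=O`, and a new alcohol, `[OH:3][C@@H:9](C(F)F)C(F)(F)F`. Its C9 now bears four different groups and is drawn as one of its two mirror forms.

B3LYP-D3(BJ)/def2-SVP for energies, geometries and harmonic frequencies alike, ideal gases at 298.15 K and 1 atm each; in this class two molecules meet at the saddle point, and barriers count from the separated molecules. The Gibbs free energy of activation is the electronic barrier plus the changes in zero-point energy and thermal enthalpy, plus the entropy term, which is minus the temperature times the change in entropy. A correction of +9.4 kcal/mol leads from 13.4 kcal/mol in electronic energy to 22.8 kcal/mol in free energy. By itself the entropy term is +13.0 kcal/mol: two molecules that moved freely are one unit at the saddle point, and that motion is now vibration. Over 91 counted reactions of the class: a median of +9.7 kcal/mol, +8.9 kcal/mol to +10.4 kcal/mol for four in five; here it lies inside that range. Among these reactions a correction of +9.7 kcal/mol brought the electronic barrier to the one in free energy, within a margin of 0.8 kcal/mol, in at least four cases in five. For this reaction the sum is 23.1 kcal/mol, the computed barrier 22.8 kcal/mol: a gap of 0.3 kcal/mol, inside the margin. On the same geometries the more reliable ωB97M-V/def2-TZVP gives this step an electronic barrier of 23.5 kcal/mol.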